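`CCC[C:5](=[C:9]=[O:3])[C:4](C)=[O:8].FC(F)(F)[CH:2]=[O:10]`

Notes to self on the alpha-oxoketene step. What sits where, as drawn: in the ketene partner, C5 carries a propyl group, the acetyl carbon C4 and the cumulated carbon C9, which ends in O3. C4 carries a methyl group and the carbonyl oxygen O8. In the aldehyde, C2 carries the trifluoromethyl group and one hydrogen, and its carbonyl oxygen is O10. The whole step as drawn: `CCC[C:5](=[C:9]=[O:3])[C:4](C)=[O:8].FC(F)(F)[CH:2]=[O:10]>>CCC[C:5]1=[C:4](C)[O:8][C@@H:2](C(F)(F)F)[O:10][C:9]1=[O:3]`. The step drawn here, read from left to right, is a [4+2] cycloaddition of an alpha-oxoketene with a carbonyl compound to a 1,3-dioxin-4-one. The product has a six-membered ring. Two bonds form, O8-C2 and C9-O10. In the drawing C4-C5 rises to a double bond, O8-C4 drops to a single bond, C5-C9 drops to a single bond and C2-O10 drops to a single bond.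

The forecaster reasoned that C9 should be the most reactive site and that O10 should be the more available nucleophile, though this second premise is probably mistaken, as the trifluoromethyl group leaves O10 less nucleophilic than O8. It reasoned that the trifluoromethyl group should leave C2 inviting to O8. It expected the C9-O10 contact to develop first, with O8 closing onto C2 afterwards. The forecaster concluded that the path would run in two stages, with the second bond forming after the energy had largely fallen. It expected the transition state to lie around the middle of the path. The forecaster inferred a value for the barrier, reasoning from how electrophilic the two partners should be.

Conventions for what comes next: the level is B3LYP-D3(BJ)/def2-SVP in the gas phase and the energies are given in electronic energy, unless something else is named; a barrier is counted from the complex of the two partners. Same for the bonds: the bond orders are of Wiberg's kind, in the IAO basis.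

The two contacts to watch are O8-C2 and C9-O10: 25% into the stretch of the path in which the bonds change, the electronic energy at B3LYP-D3(BJ)/def2-SVP in the gas phase stands at 8.9 kcal/mol above the complex of the two partners; O8-C2 is 2.09 Å long (bond order 0.20), C9-O10 is 2.27 Å long (0.10).

Where does the transition state lie? The transition state lies at 37% of the stretch of the path in which the bonds change. The blind forecast that the transition state would be central does not hold: judged by how far the bond changes have come, the transition state is early.

For the height of that saddle point, the calculation finds a barrier in electronic energy above the complex of the two partners at B3LYP-D3(BJ)/def2-SVP in the gas phase that comes to 9.7 kcal/mol. Next to it stands a barrier in electronic energy above the complex of the two partners at ωB97M-V/def2-TZVP//B3LYP-D3(BJ)/def2-SVP in the gas phase that comes to 11.6 kcal/mol. The blind forecast of 12.0 kcal/mol for the barrier in electronic energy above the complex of the two partners at B3LYP-D3(BJ)/def2-SVP in the gas phase was 2.3 kcal/mol too high.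

Do O8-C2 and C9-O10 change together or one after the other? The blind forecast that C9-O10 would change before O8-C2 along the path has the numbers leaning against it: they put O8-C2 ahead, though not by enough on every measure for a firm call. Bond by bond, O8-C2 reaches half of its change at 50% of the stretch of the path in which the bonds change; C9-O10 reaches half of its change at 58% of that stretch.

Now the shape of the path as a whole: the blind forecast that the path would run in two stages does not hold: the path has a single stage.

Now the same atoms again, O8 with C2 and C9 with O10: 75% into the stretch of the path in which the bonds change, the electronic energy at B3LYP-D3(BJ)/def2-SVP in the gas phase stands at 10.8 kcal/mol below the complex of the two partners; O8-C2 is 1.47 Å long (bond order 0.87), C9-O10 is 1.53 Å long (0.79).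

At 75% of that stretch the path is not yet at its end: the energy there lies 15.5 kcal/mol above the minimum at the product end of the path. The calculation gives a reaction energy of -26.3 kcal/mol in electronic energy between the minima at the two ends of the path at B3LYP-D3(BJ)/def2-SVP in the gas phase.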